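Picture yourself in the forecaster's seat. You get the two structures, the bonds that change, the level and the medium, and you see no number from the calculation: no energy, no length, no charge. Here is the reaction: `CC[N:6]=[N+:9]=[N-:1].CCO[C:7](C)=[CH2:4]>>CCO[C@@:7]1(C)[N:1]=[N:9][N:6](CC)[CH2:4]1`. The step drawn here, read from left to right, is a 1,3-dipolar cycloaddition of an azide to an alkene. Partner A is `CC[N:6]=[N+:9]=[N-:1]`, which bears N1, N6 and N9, and partner B is `[CH2:4]=[C:7](C)OCC`, which bears C4 and C7.

Now look at the labels. N6 carries the ethyl group, N9 stands in the middle of the chain, and N1 is the open terminal nitrogen with the negative formal charge. C4 is the methylene end of the double bond, and C7 carries the methyl group and the ethoxy group. N6 has to bond to C4 and N1 to C7, so a ring of five atoms closes.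

What would you reason from there? The forecaster reasoned that the ethoxy group would push density onto C4. It expected C4 to be the nucleophilic carbon and C7 the carbon able to bear positive character. The forecaster mistook N1 for the nucleophilic end of the azide and N6 for the electrophilic end, though in an azide the substituted nitrogen is the nucleophilic end and the terminal nitrogen the electrophilic one. It concluded from that mistaken premise that this pairing would make N6-C4 the more advanced bond. It expected N1-C7 to stay the longer bond because C7 bears two groups and would be the site that stabilizes positive charge.

And the barrier? The forecaster thought the azide a weak dipole that would pay for its distortion, and it judged that the ethoxy group would activate the alkene only slightly toward the azide. From these points the forecaster inferred its figure for the barrier. The forecaster expected this step to release much energy because two sigma bonds would replace pi bonds. It concluded that the transition state would be early.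

Now you turn to the calculation. The path runs in one stage. Where do the forming bonds stand at the saddle point? You find N6-C4 measuring 2.12 Å at the transition state. The forecast of 2.15 Å for N6-C4 is 0.03 Å longer than the calculated value and counts as a hit. Now take the second forming bond. The optimised structure has N1-C7 measuring 2.23 Å. The forecast of 2.45 Å for N1-C7 is 0.22 Å longer than the calculated value. For scale, look at the other end of the path, with N6-C4 measuring 1.46 Å at the product end of the path and N1-C7 measuring 1.50 Å.

Next question: how much bond is there? By bond order is meant the Wiberg bond order in the IAO basis, by charge the IAO charge, at B3LYP-D3(BJ)/def2-SVP. The forming bonds show a bond order of 0.35 for N6-C4 at the transition state and a bond order of 0.30 for N1-C7. Among the bonds the partners bring along, you see a bond order of 1.42 for N6-N9, a bond order of 1.48 for C4-C7 and a bond order of 2.08 for N9-N1. How far along the way is that? N6-C4 has covered 36% of the way to its product bond order, and N1-C7 has covered 32% of the way to its product bond order. On average the two forming bonds stand at 34% of their change in bond order. Their balance comes out as a synchronicity of 0.94 at the transition state. At the transition state, N6-C4 and N1-C7 are about equally far along. The blind forecast that the transition state would be early holds: the transition state is early.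

That settles the geometry, so on to the energies. Unless the sentence names something else, read every energy as electronic energy at ωB97M-V/def2-TZVP on geometries from B3LYP-D3(BJ)/def2-SVP in the gas phase and every barrier as measured from the complex of the two partners. The step as a whole comes out at a reaction energy of -26.9 kcal/mol at ωB97M-V/def2-TZVP//B3LYP-D3(BJ)/def2-SVP in the gas phase, in electronic energy, between the minima at the two ends of the path. Which pair of frontier orbitals stands closer? The gap from the HOMO of partner A to the LUMO of partner B at B3LYP-D3(BJ)/def2-SVP, 7.8 eV, is larger than the gap from the HOMO of partner B to the LUMO of partner A at B3LYP-D3(BJ)/def2-SVP, 5.3 eV. How much charge moves between the partners? Partner A has taken up 0.08 e of charge at the transition state, and partner B has given up 0.08 e of charge at the transition state. What does it cost to bend each partner into its saddle-point shape? The electronic distortion energy of partner B at B3LYP-D3(BJ)/def2-SVP in the gas phase, 12.9 kcal/mol, is smaller than that of partner A, 23.5 kcal/mol. Against these costs stands an electronic interaction energy of -16.7 kcal/mol between the two distorted partners at the transition state at B3LYP-D3(BJ)/def2-SVP in the gas phase.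

How high is the climb, then? The calculation opens with a 19.6 kcal/mol barrier at B3LYP-D3(BJ)/def2-SVP in the gas phase, in electronic energy, above the separated molecules. The figure to hold in mind is a 27.4 kcal/mol barrier at ωB97M-V/def2-TZVP//B3LYP-D3(BJ)/def2-SVP in the gas phase, in electronic energy, above the complex of the two partners. The blind forecast of 19.0 kcal/mol for the barrier in electronic energy above the complex of the two partners at ωB97M-V/def2-TZVP//B3LYP-D3(BJ)/def2-SVP in the gas phase lies 8.4 kcal/mol under the calculated value.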